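Start with what the drawing shows. The reactant `N[C:1](C[N:6]=[O:4])=[O:7]` is a primary amide: C1 carries an amino group, the carbonyl oxygen O7 and a methylene group. That methylene group links C1 to the nitroso nitrogen N6, which is double-bonded to O4. So the two reacting double bonds are held apart by one carbon only.

The product `N[C:1]12C[N:6]1[O:4][O:7]2` is a small bicycle. C1-N6 forms, and with the methylene carbon this closes a ring of three atoms. O4-O7 forms, and this closes a ring of four atoms made of C1, N6, O4 and O7. The two rings share the C1-N6 edge. In the drawn structures C1-O7 drops to a single bond and N6-O4 drops to a single bond. The amino group stays on C1 and takes no part in the bond changes as drawn. The four reacting atoms also make up the ring of the transition state.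

Several things are open for somebody who wants to know whether this closure is worth a thought. How high is the climb? Where on the path does the top lie? Do the bond changes come in one go or in separate phases? And where do the two new bonds stand near the start and near the end of the stretch in which the bonds change?

Two conventions come ahead of any number. For the bonds, by bond order is meant the Wiberg bond order in the IAO basis, by charge the IAO charge. For the energies, energies are given in electronic energy at B3LYP-D3(BJ)/def2-SVP in the gas phase, unless something else is named, and a barrier is counted from the minimum at the reactant end of the path.

The place to look near the reactant end is the pair of gaps that have to close, carbon to nitrogen and oxygen to oxygen. The calculation finds that 4% into the stretch of the path in which the bonds change, the electronic energy at B3LYP-D3(BJ)/def2-SVP in the gas phase stands at 38.6 kcal/mol above the minimum at the reactant end of the path; C1-N6 is 2.11 Å long (bond order 0.02), O4-O7 is 1.99 Å long (0.11).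

Next comes the question of phases, and here the calculation finds that along the path the bonds change in one stage. Each new bond has its own midpoint on the way: C1-N6 reaches half of its change at 62% of the stretch of the path in which the bonds change, and O4-O7 reaches half of its change at 49% of that stretch.

Now the top of the path. According to the calculation, the transition state lies at 71% of that stretch, and judged by how far the bond changes have come, the transition state is late. For the climb itself the calculation gives a barrier of 99.9 kcal/mol in electronic energy above the minimum at the reactant end of the path at B3LYP-D3(BJ)/def2-SVP in the gas phase. An energy evaluated anew on the same geometries gives a barrier of 97.5 kcal/mol in electronic energy above the minimum at the reactant end of the path at ωB97M-V/def2-TZVP//B3LYP-D3(BJ)/def2-SVP in the gas phase.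

What remains is the product end of the stretch. The things to look at there are again the two new bonds of the bicycle, and the energy that goes with them. The calculation finds that 99% into the stretch of the path in which the bonds change, the electronic energy at B3LYP-D3(BJ)/def2-SVP in the gas phase stands at 97.7 kcal/mol above the minimum at the reactant end of the path; C1-N6 is 1.60 Å long (bond order 0.75), O4-O7 is 1.48 Å long (0.94).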